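I begin with what the forecaster could see. It had the structures, the bonds that change, the level, the medium and the question. It had no number of the calculation. So I start where it started, with the drawing. The reaction is `COC(=O)[CH:9](C(=O)OC)[CH2:4][O:1][C:8](C)=[O:2]>>COC(=O)[C:9](C(=O)OC)=[CH2:4].C[C:8](=[O:1])[OH:2]`.

As drawn, from left to right, this step is an ester pyrolysis (syn elimination of an acid from a carboxylic or carbonic ester).

I read the left side. C9 carries H9 and two ester groups. C4 is the methylene carbon next to C9, and it holds O1. O1 is bonded to C8, and C8 carries a methyl group and the carbonyl oxygen O2. The right side holds two molecules, an alkene and an acid. Now the bookkeeping. H9-O2 forms. H9-C9 breaks. C4-O1 breaks. C9-C4 rises to a double bond. O1-C8 rises to a double bond. C8-O2 drops to a single bond. The reacting atoms C9, H9, O2, C8, O1 and C4 form a ring of six atoms at the transition state. That is all the drawing gives me.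

Next I follow the forecaster. The forecaster reasoned that the two ester groups on C9 would make H9 far more acidic than an ordinary alkyl hydrogen. It reasoned that negative character on C9 should spread into both carbonyls. The forecaster concluded that the proton transfer should run ahead of the carbon-oxygen cleavage. One would then expect a strongly stretched H9-C9 at the transition state, and one would expect C4-O1 to be only moderately elongated. The forecaster expected a barrier clearly below that of a plain alkyl acetate, and it reasoned that breaking a strong carbon-hydrogen bond and a carbon-oxygen bond at once should still cost a lot. It concluded that the transition state would be central.

Now I turn to the calculation, one item at a time. The structure at the top of the path has a single imaginary frequency of 402i cm-1. What moves in that mode? H9-C9 makes up 57% of the stretching of the three forming and breaking bonds in the imaginary mode. Then, C4-O1 makes up 29% of the stretching of the three forming and breaking bonds in the imaginary mode. The remainder is small enough to state in one line: H9-O2 makes up 15% of the stretching of the three forming and breaking bonds in the imaginary mode.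

I take the bond between C9 and H9 now. The path starts from an H9-C9 distance of 1.10 Å at the reactant end of the path and comes to an H9-C9 distance of 1.63 Å at the transition state. The forecast of 1.40 Å for H9-C9 proved 0.23 Å too short.

The other breaking bond is my next stop. The reactant end has a C4-O1 distance of 1.43 Å at the reactant end of the path, and the transition state has a C4-O1 distance of 1.66 Å at the transition state. The forecast of 1.95 Å for C4-O1 proved 0.29 Å too long.

One distance remains, the one that H9 is forming. The transition state shows an H9-O2 distance of 1.06 Å, and the acid at the close of the path shows an H9-O2 distance of 0.98 Å at the product end of the path.

I switch measures now. By bond order is meant the Wiberg bond order in the IAO basis, by charge the IAO charge, at B3LYP-D3(BJ)/def2-SVP. The transition state carries H9-O2 with a bond order of 0.61 at the transition state and H9-C9 with a bond order of 0.20. Around the rest of the ring I read C4-O1 with a bond order of 0.62 and C9-C4 with a bond order of 1.17. At C8 I read O1-C8 with a bond order of 1.45 and C8-O2 with a bond order of 1.36. I set the two breaking bonds side by side: the bond order of C4-O1 at the transition state, 0.62, is larger than that of H9-C9, 0.20.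

I check the two oxygens as well. The oxygen bonded to C4 shows a charge of -0.35 e on O1 at the reactant end of the path and then a charge of -0.31 e on O1 at the transition state. The carbonyl oxygen shows a charge of -0.45 e on O2 at the reactant end of the path and then a charge of -0.40 e on O2 at the transition state.

How far has each bond come? H9-O2 stands at 80% of its change in bond order. Then, H9-C9 stands at 78% of its change in bond order. C4-O1 stands at 33% of its change in bond order. From these figures, at the transition state, H9-O2 is further along than C4-O1. Likewise, at the transition state, C4-O1 is less advanced than H9-C9. The three forming and breaking bonds have made 64% of their change in bond order on average at the transition state, with a synchronicity of 0.76 at the transition state. The blind forecast that the transition state would be central does not hold: the saddle point is late.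

The last question is the height of the climb. The setting, unless another is named: free energy (harmonic, 1 atm), ωB97M-V/def2-TZVP//B3LYP-D3(BJ)/def2-SVP, the gas phase, with a barrier measured from the minimum at the reactant end of the path. For the whole step the calculation has a 7.5 kcal/mol reaction energy between the minima at the two ends of the path, in free energy (harmonic, 1 atm) at ωB97M-V/def2-TZVP//B3LYP-D3(BJ)/def2-SVP in the gas phase. For the barrier itself, one set of structures, the saddle point and the minima on both sides as optimised at B3LYP-D3(BJ)/def2-SVP, gives a barrier in free energy (harmonic, 1 atm) above the minimum at the reactant end of the path in the gas phase of 30.1 kcal/mol at B3LYP-D3(BJ)/def2-SVP, 33.7 kcal/mol at B3LYP/6-31G(d), 34.1 kcal/mol at M06-2X/6-311+G(d,p), 29.7 kcal/mol at PBE0-D3(BJ)/def2-TZVP and 33.5 kcal/mol at ωB97M-V/def2-TZVP. The blind forecast of 38.0 kcal/mol for the barrier in free energy (harmonic, 1 atm) above the minimum at the reactant end of the path at ωB97M-V/def2-TZVP//B3LYP-D3(BJ)/def2-SVP in the gas phase proved 4.5 kcal/mol too high.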